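The trimethylsilyl member is drawn as `C[Si](C)(C)[N:8]=[N+:9]=[N-:4].C[C:6]#[C:7]c1ccoc1>>C[Si](C)(C)[n:8]1[n:9][n:4][c:6](C)[c:7]1-c1ccoc1`, the 4-fluorophenyl member as `Fc1ccc([N:8]=[N+:9]=[N-:4])cc1.C[C:6]#[C:7]c1ccoc1>>C[c:6]1[n:4][n:9][n:8](-c2ccc(F)cc2)[c:7]1-c1ccoc1`. The pair shown is made of two reactions of a single class: each time, from left to right as drawn, a 1,3-dipolar cycloaddition of an azide to an alkyne. The left-hand side of both members holds one and the same alkyne, `C[C:6]#[C:7]c1ccoc1`, in which C6 carries a methyl group, C7 carries a furan ring, and C6 and C7 are joined by a triple bond. Its partner is an azide, a chain of three nitrogen atoms running N8, N9, N4: `C[Si](C)(C)[N:8]=[N+:9]=[N-:4]` in the trimethylsilyl member and `[N-:4]=[N+:9]=[N:8]c1ccc(F)cc1` in the 4-fluorophenyl member. The right-hand side is a single molecule in each member, `C[c:6]1[n:4][n:9][n:8]([Si](C)(C)C)[c:7]1-c1ccoc1` and `C[c:6]1[n:4][n:9][n:8](-c2ccc(F)cc2)[c:7]1-c1ccoc1` respectively, built on a triazole ring of five atoms: N8, N9, N4, C6 and C7. Two bonds are new on this side, N8-C7 and N4-C6, in both members. No pair of atoms bonded on the left-hand side is separated on the right-hand side; N8-N9 and N9-N4, drawn as double bonds in the azide, and C7-C6, drawn as a triple bond in the alkyne, are now bonds of the ring. The one group that differs stands on N8, an atom with a new bond. In the trimethylsilyl member silicon is bonded to N8, the chain end of the azide on the left-hand side and a ring nitrogen on the right-hand side. In the 4-fluorophenyl member a ring carbon of the phenyl group takes that place on N8 on both sides, and the fluorine lies further off, on the phenyl carbon opposite. Lower means more negative or less positive, and a lower member is named only where the two differ by more than 1.0 kcal/mol; structures are not part of the comparison: reactants and products are those optimised at B3LYP-D3(BJ)/def2-SVP for both levels; right-hand side less left-hand side, taken between the separate, relaxed molecules of the two sides: that is either member's reaction energy; what is compared throughout is the electronic reaction energy in the gas phase. At M06-2X/def2-TZVP, -59.9 kcal/mol is computed as the reaction energy of the trimethylsilyl member, -65.8 kcal/mol as that of the 4-fluorophenyl member; the two differ by 5.9 kcal/mol, with the 4-fluorophenyl member the lower. Taken at ωB97M-V/def2-TZVP, the reaction energy is -64.9 kcal/mol in the trimethylsilyl member's case and -70.6 kcal/mol in the 4-fluorophenyl member's: a difference of 5.7 kcal/mol, and the 4-fluorophenyl member lies lower. On paper, the 4-fluorophenyl member's reaction forwards and the trimethylsilyl member's backwards add up to an exchange, whose energy is the 4-fluorophenyl member's reaction energy less the trimethylsilyl member's. On going from M06-2X/def2-TZVP to ωB97M-V/def2-TZVP the reaction energy of the trimethylsilyl member shifts by -5.0 kcal/mol, the one of the 4-fluorophenyl member by -4.8 kcal/mol; that takes the difference from -5.9 kcal/mol to -5.7 kcal/mol: a change of 0.2 kcal/mol. From 504 reactions of this class 697 pairs were formed and counted: one reaction energy shifts by 3.5 kcal/mol and a pair's difference by 0.2 kcal/mol (median sizes); in eight pairs out of ten the difference changes by 0.4 kcal/mol at most; a lower member is named at M06-2X/def2-TZVP in 469 pairs; at ωB97M-V/def2-TZVP that member stays lower in 432, gives way in none, and the call is too close in 37; this pair is one of the pairs counted for the class. If a pair is a new one of this class, no correction is applied: the difference at M06-2X/def2-TZVP is taken over at ωB97M-V/def2-TZVP, and eight times out of ten that misses by 0.4 kcal/mol or less; the lower member stays the lower in 432 of 469 pairs that can be ranked; a difference changes by 0.2 kcal/mol in the median, a reaction energy on its own shifts by 3.5 kcal/mol: at least twice as much; agreement between the two settings is counted; the accuracy of either level is a separate matter. This pair's own difference changes by 0.2 kcal/mol between the two settings, within the rule's 0.4 kcal/mol; the 4-fluorophenyl member stays the lower member, at M06-2X/def2-TZVP and at ωB97M-V/def2-TZVP.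

How often such an estimate holds was counted on some computed cases of the class; for further cases it may hold less often.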